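Here is the step as drawn: `C[C-:1]([CH:3]=[CH2:6])[N+:5](c1ccc(C#N)cc1)=[CH2:2]>>C[C:1]1=[CH:3][CH2:6][CH2:2][N:5]1c1ccc(C#N)cc1`.

I start with the bonds. C2-C6 forms. No bond has to break outright. N5-C2 drops to a single bond. C3-C6 drops to a single bond. C1-C3 rises to a double bond.

Now I check that bookkeeping against the atoms. On the left, C1 carries a formal minus and N5 a formal plus. C1 holds a methyl group and is bonded to N5 and C3. C3 is the inner carbon of the vinyl group, and C6 is its end. C2 is the methylene end on N5. On the right, neither C1 nor N5 carries a formal charge. N5 keeps its aryl ring, and the cyano group stands para to the nitrogen. The product has a five-membered ring. Its members, in order around the ring, are N5, C1, C3, C6 and C2.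

As drawn, from left to right, this step is a 1,5-electrocyclisation of a C-vinyl azomethine ylide.

So the atoms are settled. The energy comes next, and I have to pin down what I am asking. How high is the saddle point on the way to C2-C6? From which starting point do I count it? Does the number move when the level changes on the same geometries? Where does the step end?

I fix the convention now. Unless something else is named, an energy here is an electronic energy at ωB97M-V/def2-TZVP on geometries from B3LYP-D3(BJ)/def2-SVP in the gas phase and a barrier is counted from the reactant at its lowest located minimum.

That gives me my reference number. The calculation finds a barrier of 9.4 kcal/mol above the reactant at its lowest located minimum, in electronic energy at ωB97M-V/def2-TZVP//B3LYP-D3(BJ)/def2-SVP in the gas phase.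

Next I turn to the starting point. The reactant has its lowest minimum, and the path has a minimum at its reactant end. I treat these as two separate zeros. The same saddle point carries a barrier of 4.5 kcal/mol above the minimum at the reactant end of the path, in electronic energy at ωB97M-V/def2-TZVP//B3LYP-D3(BJ)/def2-SVP in the gas phase.

Now I hold the structures still and change the level. With the saddle point and the minima on both sides kept as optimised at B3LYP-D3(BJ)/def2-SVP, the barrier in electronic energy above the reactant at its lowest located minimum in the gas phase comes to 10.5 kcal/mol at B3LYP-D3(BJ)/def2-SVP, 11.4 kcal/mol at B3LYP-D3(BJ)/def2-TZVP, 11.2 kcal/mol at M06-2X/def2-TZVP, 10.5 kcal/mol at ωB97X-D/def2-TZVP and 9.4 kcal/mol at ωB97M-V/def2-TZVP.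

I go through the shifts one at a time, each against the level of the geometries. I begin with the same functional on the larger basis. Set against B3LYP-D3(BJ)/def2-SVP, B3LYP-D3(BJ)/def2-TZVP//B3LYP-D3(BJ)/def2-SVP moves the barrier, counted from the reactant at its lowest located minimum, by 0.9 kcal/mol: the two values count as about the same; both barriers are in electronic energy in the gas phase.

I move on to the next functional. Set against B3LYP-D3(BJ)/def2-SVP, M06-2X/def2-TZVP//B3LYP-D3(BJ)/def2-SVP moves the barrier, counted from the reactant at its lowest located minimum, by 0.7 kcal/mol: the two values count as about the same; both barriers are in electronic energy in the gas phase.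

One comparison remains. Set against B3LYP-D3(BJ)/def2-SVP, ωB97X-D/def2-TZVP//B3LYP-D3(BJ)/def2-SVP moves the barrier, counted from the reactant at its lowest located minimum, by 0.0 kcal/mol: the two values count as about the same; both barriers are in electronic energy in the gas phase.

That leaves the question of where the step leads, with the ring closed and both formal charges gone.

The step has a -55.0 kcal/mol reaction energy between the minima at the two ends of the path, in electronic energy at ωB97M-V/def2-TZVP//B3LYP-D3(BJ)/def2-SVP in the gas phase.

The path shows a -49.7 kcal/mol reaction energy between the minima at the two ends of the path, in electronic energy at B3LYP-D3(BJ)/def2-SVP in the gas phase.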